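What has to be made and broken in `Brc1ccc([C:8]#[N+:2][S-:7])cc1.CS[CH:1]=[CH2:3]>>CS[C@@H:1]1[C:8](c2ccc(Br)cc2)=[N:2][S:7][CH2:3]1`? Two bonds form, C8-C1 and S7-C3. C1-C3 drops to a single bond, and C8-N2, drawn triple on the left, is drawn double on the right. The drawing gives N2 a formal positive charge and S7 a formal negative charge; C8 carries the bromophenyl group, C1 carries the methylthio group, and C3 is the methylene end of the alkene. The product holds a ring of five atoms: C1, C8, N2, S7 and C3. The step drawn here, read from left to right, is a 1,3-dipolar cycloaddition of a nitrile sulfide to an alkene.

A sceptic asks where a number comes from before asking what it is. The saddle point and the minima on both sides were optimised at B3LYP-D3(BJ)/def2-SVP, and each other level named here is a single point on those geometries. Three questions are open. How high is the barrier at the level that located the saddle point? What becomes of that figure when the basis set is exchanged? What becomes of it when the functional is exchanged as well?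

Unless something else is named, an energy here is an electronic energy at B3LYP-D3(BJ)/def2-SVP in the gas phase, and a barrier is counted from the separated molecules.

Start with the barrier itself. The calculation finds a 5.7 kcal/mol barrier in electronic energy above the separated molecules at B3LYP-D3(BJ)/def2-SVP in the gas phase. What of the whole step, from one side of the arrow to the other? Here the figure is a -44.8 kcal/mol reaction energy in electronic energy between the separate, relaxed molecules of the two sides at B3LYP-D3(BJ)/def2-SVP in the gas phase.

Now the basis set is exchanged and the functional kept. What does the barrier come to? On those geometries the calculation brings a 9.3 kcal/mol barrier in electronic energy above the separated molecules at B3LYP-D3(BJ)/def2-TZVP//B3LYP-D3(BJ)/def2-SVP in the gas phase. How large is the shift against the level of the geometry? Going from B3LYP-D3(BJ)/def2-SVP to B3LYP-D3(BJ)/def2-TZVP//B3LYP-D3(BJ)/def2-SVP, in electronic energy in the gas phase, raises the barrier, counted from the separated molecules, by 3.6 kcal/mol. And the reaction energy in this setting? It stands at a -40.4 kcal/mol reaction energy in electronic energy between the separate, relaxed molecules of the two sides at B3LYP-D3(BJ)/def2-TZVP//B3LYP-D3(BJ)/def2-SVP in the gas phase.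

Next the functional is exchanged too, with the basis set of the level before. What is the barrier then? On the same geometries the calculation arrives at an 8.4 kcal/mol barrier in electronic energy above the separated molecules at PBE0-D3(BJ)/def2-TZVP//B3LYP-D3(BJ)/def2-SVP in the gas phase. Again the shift is counted against the level of the geometry. Going from B3LYP-D3(BJ)/def2-SVP to PBE0-D3(BJ)/def2-TZVP//B3LYP-D3(BJ)/def2-SVP, in electronic energy in the gas phase, raises the barrier, counted from the separated molecules, by 2.7 kcal/mol. The reaction energy remains to be asked for. It comes to a -50.7 kcal/mol reaction energy in electronic energy between the separate, relaxed molecules of the two sides at PBE0-D3(BJ)/def2-TZVP//B3LYP-D3(BJ)/def2-SVP in the gas phase.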